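How far has the ring-forming bond come by the top of the climb? I start from the drawn step: `C[C:8](/[CH:3]=[C:4](/c1cc(F)cc(F)c1)[CH:7]=[CH2:5])=[C:2]=O>>C[C:8]1=[CH:3][C:4](c2cc(F)cc(F)c2)=[CH:7][CH2:5][C:2]1=O`. As drawn, from left to right, this step is a six-electron ring closure of a dienylketene to a cyclohexa-2,4-dienone.

I read the chain in order: C2, C8, C3, C4, C7, C5. C2 is the ketene carbon and still holds the oxygen. C8 carries a methyl group. C4 carries the phenyl ring with its two fluorines. C5 is the methylene end of the chain. One bond forms, C2-C5, and none breaks. The product holds a six-membered ring. The rest is reshuffling. C8-C3 rises to a double bond. C4-C7 rises to a double bond. C3-C4 drops to a single bond. C7-C5 drops to a single bond. C2-C8 drops to a single bond.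

Three things are open. How close are the two chain ends at the saddle point? How have the other five bonds moved by then? Which end takes up electrons?

I need the conventions for bonds and charges now. The charges are IAO charges and the bond orders are of Wiberg's kind, in the IAO basis, at B3LYP-D3(BJ)/def2-SVP.

I begin with the new bond. The saddle point has a C2-C5 distance of 2.23 Å at the transition state and a C2-C5 bond order of 0.26. I set that beside a C2-C5 distance of 1.52 Å at the product end of the path. C2-C5 has covered 25% of the way to its product bond order at the transition state. The saddle point is early.

Now the bonds drawn single in the reactant. The saddle point has a C8-C3 bond order of 1.28 at the transition state and a C4-C7 bond order of 1.20. Next I take the bonds drawn double in the reactant. Here I find a C2-C8 bond order of 1.42 at the transition state, a C3-C4 bond order of 1.50 and a C7-C5 bond order of 1.64.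

On to the electrons, one chain end at a time. C2 has a charge of 0.44 e on C2 at the reactant end of the path and a charge of 0.39 e on C2 at the transition state. For C5, the calculation has a charge of -0.28 e on C5 at the reactant end of the path and a charge of -0.32 e on C5 at the transition state.

Does anything stop partway along the route? The path runs in one stage.

How high is the climb, and where does it end? I fix the energy convention here: what follows is electronic energy at ωB97M-V/def2-TZVP on geometries from B3LYP-D3(BJ)/def2-SVP in the gas phase wherever nothing else is named, with each barrier counted from the minimum at the reactant end of the path. The calculation gives a barrier in electronic energy above the minimum at the reactant end of the path at ωB97M-V/def2-TZVP//B3LYP-D3(BJ)/def2-SVP in the gas phase that comes to 10.1 kcal/mol. The step ends with a -33.1 kcal/mol reaction energy in electronic energy between the minima at the two ends of the path at ωB97M-V/def2-TZVP//B3LYP-D3(BJ)/def2-SVP in the gas phase.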